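Let's start on the board with what sits on the reacting atoms. Take the boron partner, `C1CO[B:4]([CH2:8][C:7]#[CH:9])O1`. What does B4 carry? You can see two oxygen atoms, both part of a ring, and one carbon chain. That chain begins with the methylene carbon C8, which is joined to C7, and C7 is triple-bonded to C9, a carbon that bears one hydrogen. Now take the other partner, `CC(=O)OC[CH:1]=[O:3]`. Here C1 carries a hydrogen and is double-bonded to O3, and next to C1 stands a methylene group that bears an ester group.

Now put both sides of the step in front of you: `C1CO[B:4]([CH2:8][C:7]#[CH:9])O1.CC(=O)OC[CH:1]=[O:3]>>CC(=O)OC[C@H:1]([CH:9]=[C:7]=[CH2:8])[O:3][B:4]1OCCO1`. Compare the left with the right and count what has to change. Two bonds form, C9-C1 and B4-O3, and one breaks, C8-B4. As drawn, O3-C1 drops to a single bond and C7-C8 rises to a double bond. On the right, you find boron on O3 and a chain of C9, C7 and C8 joined by two double bonds.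

As drawn, from left to right, this step is a propargylboration of an aldehyde, in which the far end of the triple bond takes the carbonyl carbon over a ring of six.

You need two conventions for the walk along the path. For everything ahead, energies are given in electronic energy at B3LYP-D3(BJ)/def2-SVP in the gas phase and a barrier is counted from the complex of the two partners, unless something else is named. Also, the bond orders are of Wiberg's kind, in the IAO basis.

Do B4-O3 and C8-B4 change together or one after the other? Along the path B4-O3 changes before C8-B4. On the energy profile, the path has a single stage.

Now look at C9-C1 and B4-O3, and keep C8-B4 beside them. At 49% of the stretch of the path in which the bonds change, the electronic energy at B3LYP-D3(BJ)/def2-SVP in the gas phase is 11.7 kcal/mol above the complex of the two partners, with C9-C1 at 2.34 Å (bond order 0.20), B4-O3 at 1.59 Å (0.65), C8-B4 at 1.70 Å (0.73).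

Where does the transition state lie? The transition state comes at 54% of the stretch of the path in which the bonds change. The computed climb to that saddle point is a barrier of 12.0 kcal/mol above the complex of the two partners, in electronic energy at B3LYP-D3(BJ)/def2-SVP in the gas phase. Beside it stands a barrier of 14.8 kcal/mol above the complex of the two partners, in electronic energy at ωB97M-V/def2-TZVP//B3LYP-D3(BJ)/def2-SVP in the gas phase.

At that saddle point, which has come further, B4-O3 or C8-B4? At the transition state, C8-B4 is less advanced than B4-O3. And is this transition state early or late? At the transition state the three forming and breaking bonds stand, on average, at 38% of their change in bond order; under 40% counts as early and over 60% as late, so it is early; the per cent of the stretch measures something else, the place on the way.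

Now cross to the other side of the saddle point and read C9-C1, B4-O3 and C8-B4 once again. At 98% of the stretch of the path in which the bonds change, the electronic energy at B3LYP-D3(BJ)/def2-SVP in the gas phase is 18.7 kcal/mol below the complex of the two partners, with C9-C1 at 1.54 Å (bond order 0.94), B4-O3 at 1.37 Å (1.10), C8-B4 at 2.40 Å (0.10).

From the point at 98% of that stretch the energy has 17.2 kcal/mol yet to fall to the minimum at the product end of the path. The calculation gives this step a reaction energy of -35.9 kcal/mol between the minima at the two ends of the path, in electronic energy at B3LYP-D3(BJ)/def2-SVP in the gas phase.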